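The propyl member is drawn as `CCC[C:7](=[O:2])[CH:4]=[C:1]=[O:5].C[C:6](C(F)(F)F)=[O:8]>>CCC[C:7]1=[CH:4][C:1](=[O:5])[O:8][C@:6](C)(C(F)(F)F)[O:2]1` and the 4-chlorophenyl member as `Clc1ccc([C:7]([CH:4]=[C:1]=[O:5])=[O:2])cc1.C[C:6](C(F)(F)F)=[O:8]>>C[C@@:6]1(C(F)(F)F)[O:2][C:7](c2ccc(Cl)cc2)=[CH:4][C:1](=[O:5])[O:8]1`.

One class holds both reactions shown: taken from left to right as drawn, either one is a [4+2] cycloaddition of an alpha-oxoketene with a carbonyl compound to a 1,3-dioxin-4-one.

Both reactions share one left-hand partner, the ketone `C[C:6](=[O:8])C(F)(F)F`, in which C6 bears a methyl group and a trifluoromethyl group and is double-bonded to O8. The second molecule on each left-hand side is an alpha-oxoketene: the ketone carbon C7, double-bonded to O2, is joined to C4, and C4 is double-bonded to the ketene carbon C1, which is double-bonded to O5. Each right-hand side is one molecule, whose ring runs C7, C4, C1, O8, C6, O2. Two bonds form in both reactions: O2-C6 and C1-O8. No bond breaks outright, as every pair of atoms bonded on the left-hand side is still bonded on the right-hand side. O2-C7 drops to a single bond, C4-C1 drops to a single bond, and C6-O8 drops to a single bond, while C7-C4 rises to a double bond. The one group that is changed is the substituent on C7: the propyl member has a propyl group there, the 4-chlorophenyl member a 4-chlorophenyl group. On both sides that group sits on C7, an atom whose bonds to O2 and C4 change. C7 is bonded to O2, one end of the new O2-C6 bond, and to C4, which is bonded to C1, one end of the new C1-O8 bond. The chlorine of the 4-chlorophenyl group stands on the ring carbon opposite the one bonded to C7.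

A reaction energy is, for both members, the difference between the separate, relaxed molecules of the two sides, left-hand side subtracted from right-hand side; the four numbers rest on the structures optimised at B3LYP-D3(BJ)/def2-SVP; lower means further towards the negative; at 1.0 kcal/mol or less apart, two reaction energies are too close to call; the four reaction energies are electronic energies, computed for the gas phase. At B3LYP-D3(BJ)/def2-SVP the reaction energy of the propyl member is -33.8 kcal/mol and that of the 4-chlorophenyl member -33.3 kcal/mol, 0.5 kcal/mol from each other: no lower member is named. The reaction energies at ωB97M-V/def2-TZVP are -31.8 kcal/mol (the propyl member) and -30.4 kcal/mol (the 4-chlorophenyl member), so that the propyl member lies 1.4 kcal/mol lower. On paper, the 4-chlorophenyl member's reaction forwards and the propyl member's backwards add up to an exchange, whose energy is the 4-chlorophenyl member's reaction energy less the propyl member's. The shifts from B3LYP-D3(BJ)/def2-SVP to ωB97M-V/def2-TZVP are +2.0 kcal/mol (the propyl member) and +2.9 kcal/mol (the 4-chlorophenyl member); that takes the difference from +0.5 kcal/mol to +1.4 kcal/mol: a change of 0.9 kcal/mol. The count for this class covers 824 pairs built from 468 reactions: 0.6 kcal/mol is the median size of a difference's change, 1.3 kcal/mol that of a reaction energy's shift; in eight pairs out of ten the change is 1.4 kcal/mol or less; 551 pairs can be ranked at B3LYP-D3(BJ)/def2-SVP, and at ωB97M-V/def2-TZVP the ranking is unchanged in 472, reversed in 1 and lost, as too close, in 78; this pair is one of the pairs counted for the class. Looking ahead to the next pair of this class, no correction is applied: the difference at B3LYP-D3(BJ)/def2-SVP is taken over at ωB97M-V/def2-TZVP, and eight times out of ten that misses by 1.4 kcal/mol or less; the lower member stays the lower in 472 of 551 pairs that can be ranked; for a single reaction energy the median shift is 1.3 kcal/mol: at least twice a difference's 0.6 kcal/mol; the counts compare one setting with the other and give no verdict on either level. This pair's own difference changes by 0.9 kcal/mol between the two settings, within the rule's 1.4 kcal/mol; the call is too close at B3LYP-D3(BJ)/def2-SVP; at ωB97M-V/def2-TZVP the lower reaction energy belongs to the propyl member.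

How often such an estimate holds was counted on some computed cases of the class; for further cases it may hold less often.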